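Notes to self, Diels-Alder file. The drawn reaction: `c1c(cc(OC)c(OC)c1)C(=O)/[CH:8]=[CH:7]/c1[nH]ccn1.[cH:1]1[cH:6][cH:9][cH:2]o1>>c1(ccc(c(c1)OC)OC)C(=O)[C@H:8]1[C@@H:2]2O[C@@H:1]([CH:6]=[CH:9]2)[C@@H:7]1c1[nH]ccn1`. On the left stand the substrate and the furan. In the substrate, the alkene carbons are C8 and C7: a ketone carbonyl carrying a dimethoxyphenyl ring sits on C8, and an imidazole ring sits on C7. In the furan, C1 and C2 are the carbons bonded to oxygen, and C6 and C9 are the other two ring carbons. On the right, C7-C1 and C8-C2 are new bonds. In the product the oxygen bridges C1 and C2, C8-C7 is a single bond, and C6-C9 is a double bond.

As drawn, the step is a Diels-Alder reaction.

The forecaster was given the structures, the changing bonds, the method and the questions, and no number. The forecaster reasoned that the furan should be a poor diene because the step would sacrifice the stabilization of its ring. The forecaster judged that the alkene would be not especially activated. Both substituents would lose conjugation at C7 and C8. The forecaster reasoned that these points should fix its figure for the barrier.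

For the two new bonds, the forecaster reasoned that the ketone would polarize the alkene and make C7 the electrophilic end. It expected the alpha carbon of the furan to attack C7 first, with negative charge developing at C8 and spreading into the carbonyl. The forecaster thought the imidazole ring at C7 would moderate this preference, with the ketone as the stronger director. So C7-C1 should be the shorter bond at the saddle point, with C8-C2 expected to be the longer one. It expected a clear but not extreme difference between the two lengths.

Now the calculation.

A neural network potential named OrbMol v2 supplied the energies and geometries. The potential was fitted to ωB97M-V/def2-TZVPD. A small network trained on like steps at the potential's target DFT level corrected both geometries and energies. Barriers count from the two partners' complex, as gas-phase electronic energy.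

The energy balance of the step is an energy change of -6.2 kcal/mol between the minima at either end. For the climb itself, the computation shows a barrier of 24.6 kcal/mol. The blind forecast of 25.0 kcal/mol for the barrier ended up 0.4 kcal/mol too high. Just one starting conformer and arrangement of the partners was followed.

Next, the saddle point. Charges and Wiberg bond orders are from GFN2-xTB. The substrate has taken up electron density at the saddle point, and the furan has given up electron density at the transition state. The old alkene bond appears as C8-C7 with a bond order of 1.37 in the transition structure. Around the furan ring the structure shows C1-C6 with a bond order of 1.29, C6-C9 with a bond order of 1.55 and C9-C2 with a bond order of 1.33. The new bonds stand at C7-C1 with a bond order of 0.42 and C8-C2 with a bond order of 0.31.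

For scale, the product has a C7-C1 distance of 1.56 Å at the end of the path and C8-C2 at 1.57 Å at the product end.

On distance, the optimised saddle point places C7-C1 at 2.01 Å at the saddle point. The guess of 2.08 Å for C7-C1 lay 0.07 Å too long. Its counterpart at C2 is C8-C2 at 2.22 Å at the saddle. The guess of 2.50 Å for C8-C2 proved 0.28 Å too long. The carbonyl group on the alkene lies under the diene (endo), and the other approach is not told here.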